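`C[C:2](C)=[O+:6][O-:7].N#CCC(CC#N)[SH:1]`

Two methyl groups sit on C2, the carbon of the carbonyl oxide, and two cyanomethyl groups sit on the carbon that bears S1 in the thiol, as drawn in `C[C:2](C)=[O+:6][O-:7].N#CCC(CC#N)[SH:1]>>C[C:2](C)([O:6][OH:7])[S:1]C(CC#N)CC#N`. The step drawn here, read from left to right, is an addition of the S-H bond of a single thiol molecule across a carbonyl oxide, computed in the gas phase. The carbonyl oxide is a chain of three heavy atoms, C2, O6 and O7. C2 is double-bonded to O6, which carries a formal positive charge, and O7, at the end of the chain, carries a formal negative charge. The thiol has S1 on the central carbon of its backbone, with H1 bonded to S1 and a cyano group at the end of each arm. The product side holds one molecule, which carries no formal charges. Two bonds are new there: C2-S1, which joins the two reactants, and O7-H1. One bond is gone, S1-H1, as H1 passes from S1 to O7. C2-O6 drops to a single bond. In the product, C2 carries four single bonds, to its two methyl carbons, to O6 and to S1. O6 links C2 to O7, and O7 with H1 completes a hydroperoxy group. S1 is now a thioether sulfur, bonded to C2 and to the central carbon of the former thiol. One set of geometries, optimised at B3LYP-D3(BJ)/def2-SVP, serves both levels; all energies are electronic energies in the gas phase; each reaction energy is taken between the separate, relaxed molecules of the two sides. At B3LYP/def2-SVP this step's reaction energy is -35.4 kcal/mol; at B3LYP-D3(BJ)/def2-SVP it is -43.2 kcal/mol, a shift of -7.8 kcal/mol. In this class, with 92 steps counted, the shift has its median at -8.5 kcal/mol; -9.9 kcal/mol to -7.4 kcal/mol holds eight of ten; this step is among those counted and lies inside that span. As to a further step of the class, take 8.5 kcal/mol off its reaction energy at B3LYP/def2-SVP to estimate the one at B3LYP-D3(BJ)/def2-SVP, allowing 1.4 kcal/mol (how far that span reaches from its median); the margin tells how well the one level can stand in for the other in this class, not how accurate either is. Applied to this step, the rule turns -35.4 kcal/mol into -43.9 kcal/mol (less 8.5 kcal/mol), against -43.2 kcal/mol at B3LYP-D3(BJ)/def2-SVP, a gap of 0.7 kcal/mol, inside the margin; taken over unchanged, the value at B3LYP/def2-SVP would lie 7.8 kcal/mol from the one at B3LYP-D3(BJ)/def2-SVP.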